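In `[H]/N=[C:6](C)\[C:3](O)=[C:8](\C)[OH:5]>>C[C:8]#[C:3]O.[H]/N=[C:6](/C)[OH:5]`, C6-O5 has to be made while C3-C6 and C8-O5 have to be broken: what does this step look like, and how far does its barrier depend on the kind of calculation?

The bonds that change in this step: a carbon-oxygen bond forms, a carbon-carbon bond breaks, a carbon-oxygen bond breaks and a carbon-carbon double bond becomes a triple bond; the members of its class, steps that start from one molecule, drawn from a public data set and recomputed here, share this pattern. The sorting looks at the changing bonds and at which of them share an atom, at nothing beyond in the molecule; the members hold up to 10 non-hydrogen atoms.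

Let us take the reactant atom by atom. It is one open chain, built around the carbon-carbon double bond between C3 and C8. C3 carries a hydroxyl group and is also bonded to C6, the carbon of an imine. C6 carries a methyl group and a double bond to a nitrogen that bears one hydrogen. C8 carries a methyl group and the oxygen O5, a hydroxyl oxygen with its own hydrogen. O5 and C6 are not bonded in the reactant: they are joined through C8 and C3, a path of three bonds. The step moves the hydroxyl group of O5 from C8 across to C6. With C3-C6 lost, the chain parts into two molecules. At the saddle point the reacting atoms C3, C6, O5 and C8 form a ring of four atoms. One product, `C[C:8]#[C:3]O`, is new in its triple bond between C3 and C8, which leaves C3 with its hydroxyl group and C8 with its methyl group. In the other product, `[H]/N=[C:6](/C)[OH:5]`, C6 now bears O5 as a hydroxyl group, beside its methyl group and its double bond to nitrogen.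

Geometries from B3LYP-D3(BJ)/def2-SVP; on them electronic energies in the gas phase, barriers from the minimum at the reactant end of the path. This step's barrier is 93.8 kcal/mol at M06-2X/def2-TZVP and 90.1 kcal/mol at ωB97M-V/def2-TZVP: it moves by -3.7 kcal/mol. The class's own record, 87 steps computed alike: a median move of -2.3 kcal/mol, eight of ten from -3.5 kcal/mol to -1.5 kcal/mol: this step lies under the lower end of that span. With the median of the class added, the barrier at M06-2X/def2-TZVP met the one at ωB97M-V/def2-TZVP within 1.2 kcal/mol in eight of ten or more of the counted steps; the same sum and allowance serve for a next step computed alike. With nothing added this step's barriers at M06-2X/def2-TZVP and at ωB97M-V/def2-TZVP lie 3.7 kcal/mol apart; the class's median added gives a sum of 91.5 kcal/mol, 1.4 kcal/mol away: outside the allowance. This step is itself among the 87 steps counted.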